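What is the barrier of the step below, and what becomes of that number as the kind of energy and the level of theory change?

Two bonds have to break in `COc1cccc([C@:1]2(C)[CH2:4][C:7](=O)[O:2]2)c1>>COc1cccc([C:1](C)=[CH2:4])c1.O=[C:7]=[O:2]`: C4-C7 and C1-O2. C4-C1 rises to a double bond, and O2-C7 rises to a double bond. The reactant as drawn holds a four-membered ring, with a methyl group and a methoxy-bearing benzene ring on one ring carbon. The products are two separate molecules: an alkene that keeps the methoxy-bearing ring, and carbon dioxide. The step drawn here, read from left to right, is a loss of carbon dioxide from a beta-lactone ([2+2] cycloreversion to an alkene).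

How high is the saddle point between these structures? What number stands for it in each kind of energy? What do other levels give on the same geometries?

Energies are given in electronic energy at ωB97M-V/def2-TZVP//B3LYP-D3(BJ)/def2-SVP in the gas phase, unless something else is named, and a barrier is counted from the reactant at its lowest located minimum. Start from the bare electronic energy. The calculation finds a barrier of 36.6 kcal/mol in electronic energy above the reactant at its lowest located minimum at ωB97M-V/def2-TZVP//B3LYP-D3(BJ)/def2-SVP in the gas phase.

Zero-point energy is the next thing to add. That gives a barrier of 34.6 kcal/mol in electronic energy with zero-point energy above the reactant at its lowest located minimum at ωB97M-V/def2-TZVP//B3LYP-D3(BJ)/def2-SVP in the gas phase. Next comes a barrier of 34.9 kcal/mol in enthalpy above the reactant at its lowest located minimum at ωB97M-V/def2-TZVP//B3LYP-D3(BJ)/def2-SVP in the gas phase.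

Free energy is the next kind, and its harmonic form comes before the others. This form yields a barrier of 34.3 kcal/mol in free energy (harmonic, 1 atm) above the reactant at its lowest located minimum at ωB97M-V/def2-TZVP//B3LYP-D3(BJ)/def2-SVP in the gas phase. The treatment of low modes after Grimme places each vibration's entropy between that of a harmonic oscillator and that of a free rotor, closer to the rotor the softer the vibration, while zero-point energy and enthalpy stay harmonic. With that treatment the step shows a barrier of 34.3 kcal/mol in free energy (low modes after Grimme, 1 atm) above the reactant at its lowest located minimum at ωB97M-V/def2-TZVP//B3LYP-D3(BJ)/def2-SVP in the gas phase.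

The standard state is the remaining choice among the kinds of energy. Moved to the other standard state, the two forms come to a barrier of 34.3 kcal/mol in free energy (harmonic, 1 M) above the reactant at its lowest located minimum at ωB97M-V/def2-TZVP//B3LYP-D3(BJ)/def2-SVP in the gas phase and a barrier of 34.3 kcal/mol in free energy (low modes after Grimme, 1 M) above the reactant at its lowest located minimum at ωB97M-V/def2-TZVP//B3LYP-D3(BJ)/def2-SVP in the gas phase.

Now the levels of theory, on unchanged geometries. With the saddle point and the minima on both sides kept as optimised at B3LYP-D3(BJ)/def2-SVP, the barrier in electronic energy above the reactant at its lowest located minimum in the gas phase comes to 30.1 kcal/mol at B3LYP-D3(BJ)/def2-SVP, 40.0 kcal/mol at M06-2X/6-31G(d), 35.5 kcal/mol at PBE0-D3(BJ)/def2-SVP, 34.5 kcal/mol at ωB97X-D/6-311+G(d,p) and 36.6 kcal/mol at ωB97M-V/def2-TZVP.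

The level of the geometry itself serves as the reference for the shifts. Going from B3LYP-D3(BJ)/def2-SVP to M06-2X/6-31G(d)//B3LYP-D3(BJ)/def2-SVP, in electronic energy in the gas phase, raises the barrier, counted from the reactant at its lowest located minimum, by 9.9 kcal/mol. Likewise, going from B3LYP-D3(BJ)/def2-SVP to PBE0-D3(BJ)/def2-SVP//B3LYP-D3(BJ)/def2-SVP, in electronic energy in the gas phase, raises the barrier, counted from the reactant at its lowest located minimum, by 5.5 kcal/mol, and going from B3LYP-D3(BJ)/def2-SVP to ωB97X-D/6-311+G(d,p)//B3LYP-D3(BJ)/def2-SVP, in electronic energy in the gas phase, raises the barrier, counted from the reactant at its lowest located minimum, by 4.5 kcal/mol.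

Where does the step lead? The path ends with a reaction energy of -10.4 kcal/mol in electronic energy between the minima at the two ends of the path at ωB97M-V/def2-TZVP//B3LYP-D3(BJ)/def2-SVP in the gas phase; beside it stands a reaction energy of -13.7 kcal/mol in electronic energy between the minima at the two ends of the path at B3LYP-D3(BJ)/def2-SVP in the gas phase.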